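Let us write the step on the board and read the drawing before anything else: `FC(F)(F)[C:8]#[N+:2][O-:1].O=[N+]([O-])[C:3]1=[CH:6]CCCC1>>O=[N+]([O-])[C@:3]12CCCC[C@H:6]1[C:8](C(F)(F)F)=[N:2][O:1]2`. On the left, C8 carries a trifluoromethyl group and is triple-bonded to N2, and N2 carries O1, with a formal plus on N2 and a formal minus on O1. On the right, in a six-membered ring, C3 carries a nitro group and is double-bonded to C6, which carries one hydrogen. So O1 must reach the carbon with the nitro group, and C8 must reach the carbon with the hydrogen. Two bonds form, C8-C6 and O1-C3, while C6-C3 drops to a single bond and C8-N2 drops to a double bond. The product has a five-membered ring fused to the six-membered ring.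

The step drawn here, read from left to right, is a 1,3-dipolar cycloaddition of a nitrile oxide to an alkene.

Now we ask what we mean by the barrier of this step. How high is the climb to the saddle point? In which kind of energy do we quote it? And from which starting point do we count?

We need a convention for the board: unless something else is named, barriers are counted from the separated molecules and given in electronic energy, in the gas phase, at ωB97M-V/def2-TZVP//B3LYP-D3(BJ)/def2-SVP. We begin with the bare electronic energy, where the calculation gives a barrier of 12.6 kcal/mol at ωB97M-V/def2-TZVP//B3LYP-D3(BJ)/def2-SVP in the gas phase, in electronic energy, above the separated molecules. With zero-point energy included, we write a barrier of 13.3 kcal/mol at ωB97M-V/def2-TZVP//B3LYP-D3(BJ)/def2-SVP in the gas phase, in electronic energy with zero-point energy, above the separated molecules.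

The enthalpy of activation is the enthalpy difference between the transition state and the reactants at a given temperature. For our two molecules the entry is a barrier of 12.9 kcal/mol at ωB97M-V/def2-TZVP//B3LYP-D3(BJ)/def2-SVP in the gas phase, in enthalpy, above the separated molecules.

Free energy is the next line on the board: a barrier of 27.3 kcal/mol at ωB97M-V/def2-TZVP//B3LYP-D3(BJ)/def2-SVP in the gas phase, in free energy (harmonic, 1 atm), above the separated molecules. With the low modes treated apart, the entry becomes a barrier of 27.5 kcal/mol at ωB97M-V/def2-TZVP//B3LYP-D3(BJ)/def2-SVP in the gas phase, in free energy (low modes after Grimme, 1 atm), above the separated molecules. Then comes the standard state, where we note a barrier of 25.4 kcal/mol at ωB97M-V/def2-TZVP//B3LYP-D3(BJ)/def2-SVP in the gas phase, in free energy (harmonic, 1 M), above the separated molecules, and beside it a barrier of 25.6 kcal/mol at ωB97M-V/def2-TZVP//B3LYP-D3(BJ)/def2-SVP in the gas phase, in free energy (low modes after Grimme, 1 M), above the separated molecules.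

All of these lines start from the separated molecules. The two partners also form a complex, and that minimum at the reactant end of the path is a starting point of its own. We move our zero there. The saddle point now carries a barrier of 17.5 kcal/mol at ωB97M-V/def2-TZVP//B3LYP-D3(BJ)/def2-SVP in the gas phase, in electronic energy, above the complex of the two partners. Next to it we write a barrier of 16.4 kcal/mol at ωB97M-V/def2-TZVP//B3LYP-D3(BJ)/def2-SVP in the gas phase, in enthalpy, above the complex of the two partners. The line with the treated low modes reads as a barrier of 18.8 kcal/mol at ωB97M-V/def2-TZVP//B3LYP-D3(BJ)/def2-SVP in the gas phase, in free energy (low modes after Grimme, 1 atm), above the complex of the two partners.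

And where does the step lead? The path ends with a reaction energy of -48.2 kcal/mol at ωB97M-V/def2-TZVP//B3LYP-D3(BJ)/def2-SVP in the gas phase, in electronic energy, between the minima at the two ends of the path. We also note a reaction energy of -38.2 kcal/mol at B3LYP-D3(BJ)/def2-SVP in the gas phase, in electronic energy, between the minima at the two ends of the path.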